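The question is what happens to the ring opening of `C[C:5]1=[CH:1][O:3][C@H:4]1C(F)F` when the difluoromethyl group on C4 is replaced by the tert-butoxy group of `CC1=CO[C@@H]1OC(C)(C)C`.

Both reactants are four-membered rings with one oxygen atom in the ring and one double bond. C5 carries a methyl group in both, C1 carries a hydrogen, and C4 carries a hydrogen beside the group that varies. The reaction is also common to both: O3-C4 breaks, O3-C1 rises to a double bond, C5-C4 rises to a double bond and C1-C5 drops to a single bond, all in the same step. Each ring thus opens to an open-chain aldehyde, `C/C(C=O)=C\C(F)F` in the one case and `C/C(C=O)=C\OC(C)(C)C` in the other.

The change sits directly on a reacting atom. C4 loses its bond to O3 and gains double-bond character towards C5. In the difluoromethyl member, C4 is bonded to a carbon bearing two fluorine atoms; in the tert-butoxy member, it is bonded to an oxygen atom. Three questions are open. How high is the barrier with each group? What does the breaking bond look like at each transition state? Where does each reaction end?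

The level is ωB97M-V/def2-TZVP//B3LYP-D3(BJ)/def2-SVP in the gas phase and the energies are given in electronic energy, unless something else is named; a barrier is counted from the reactant at its lowest located minimum. For the two barriers, from the tert-butoxy member to the difluoromethyl member the barrier in electronic energy above the reactant at its lowest located minimum at ωB97M-V/def2-TZVP//B3LYP-D3(BJ)/def2-SVP in the gas phase goes up by 19.1 kcal/mol, from 14.2 kcal/mol to 33.3 kcal/mol.

Now the two transition states. The bond to ask about is O3-C4, the one that ends on the carbon bearing the group. How long is it at the saddle point? In the optimised structures, O3-C4 at the transition state of the tert-butoxy member, 1.98 Å, and that bond at the transition state of the difluoromethyl member, 1.96 Å, are about the same. How far has its bond order moved? Bond orders are Wiberg bond orders in the IAO basis, at B3LYP-D3(BJ)/def2-SVP. In the calculation, the share of its change in bond order that O3-C4 has made at the transition state of the tert-butoxy member, 52%, is larger than that at the transition state of the difluoromethyl member, 43%. As for the place of the saddle point on the path, the transition state is central in both members.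

Where does each step end? Set against the separate products named above, the reaction energy in electronic energy between the separate, relaxed molecules of the two sides at ωB97M-V/def2-TZVP//B3LYP-D3(BJ)/def2-SVP in the gas phase for the tert-butoxy member, -27.3 kcal/mol, is lower than that for the difluoromethyl member, -22.8 kcal/mol.

For a second pair of barriers, the barrier in electronic energy above the reactant at its lowest located minimum at B3LYP-D3(BJ)/def2-SVP in the gas phase for the difluoromethyl member, 29.8 kcal/mol, is higher than that for the tert-butoxy member, 11.3 kcal/mol.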